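What can be read off the drawing before any number is asked for? The reactant `CC[C@H]1[O:2][C@H:7]2C[C@@H:9]12` is a bicyclic ether. A three-membered carbon ring shares one edge, C7-C9, with a four-membered ring that holds O2. C7 sits next to O2 and carries H7. C9 is joined to the carbon that bears the ethyl group, and that carbon is bonded to O2 as well. In the product `CC[C@H]1[O+:2]=[C-:7]C[CH2:9]1` a single five-membered ring is left. C7-C9 breaks, C7-H7 breaks, and C9-H7 forms. C7 then has neither its hydrogen nor its link to C9, and it is drawn with a negative formal charge beside a positive O2, with a double bond between the two.

What would one expect from these structures alone? The forecaster reasoned that the product is a divalent carbon supported by the lone pair of the neighbouring oxygen. It reasoned that the cost of making such a carbon from a saturated molecule should govern the barrier, and that opening the small ring and the help from oxygen would take something off that cost. The forecaster thought that so costly a product should place the transition state late. On the sequence, the forecaster argued that C7-C9 should stretch first, and that H7 would then slide from C7 to C9. It pictured one transition state on a path that would still run in two distinguishable phases.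

Each of these points needs a number. Two conventions have to be fixed beforehand: energies are given in electronic energy at B3LYP-D3(BJ)/def2-SVP in the gas phase, unless something else is named, and a barrier is counted from the minimum at the reactant end of the path; and charges are IAO charges and bond orders are Wiberg bond orders in the IAO basis.

Where do the three atoms stand at the start of the stretch that matters? The calculation finds that 4% into the stretch of the path in which the bonds change, the electronic energy at B3LYP-D3(BJ)/def2-SVP in the gas phase stands at 34.0 kcal/mol above the minimum at the reactant end of the path; C9-H7 is 1.92 Å long (bond order 0.03), C7-H7 is 1.12 Å long (0.90), C7-C9 is 1.79 Å long (0.84).

The next thing to know is how high the top of the path lies. At the level of the geometry, the top corresponds to a barrier in electronic energy above the minimum at the reactant end of the path at B3LYP-D3(BJ)/def2-SVP in the gas phase that comes to 59.4 kcal/mol. A single-point check on the same geometry yields a barrier in electronic energy above the minimum at the reactant end of the path at ωB97M-V/def2-TZVP//B3LYP-D3(BJ)/def2-SVP in the gas phase that comes to 57.5 kcal/mol. As to the height, the blind forecast of 58.0 kcal/mol for the barrier in electronic energy above the minimum at the reactant end of the path at B3LYP-D3(BJ)/def2-SVP in the gas phase was 1.4 kcal/mol too low, which counts as a hit.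

Where on the path does that top come? In the computed path the transition state comes at 42% of the stretch of the path in which the bonds change. On its position, then: the blind forecast that the transition state would be late does not hold: judged by how far the bond changes have come, the transition state is central.

Do the three bonds change one by one? The midpoints are what has to be known here: C7-H7 is half changed at 41% of the stretch of the path in which the bonds change, C9-H7 is half changed at 43% of that stretch, and C7-C9 is half changed at 44% of that stretch. The blind forecast that C7-C9 would change before C9-H7 along the path stays open: the calculation does not settle it. Regarding the number of phases, the forecast that the path would run in two stages does not hold: the path has a single stage.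

What remains is to look at H7, C7 and C9 at the product end of the stretch, where 99% into the stretch of the path in which the bonds change, the electronic energy at B3LYP-D3(BJ)/def2-SVP in the gas phase stands at 35.1 kcal/mol above the minimum at the reactant end of the path; C9-H7 is 1.10 Å long (bond order 0.91), C7-H7 is 2.08 Å long (0.03), C7-C9 is 2.09 Å long (0.09).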